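Look at the reaction as drawn, and start with what sits on the atoms that react: `C/[N:7]=[N+:1](\C)[N-:4]c1cccc(F)c1.[CH:2]#[CH:9]>>C[N:7]1[N:1](C)[N:4](c2cccc(F)c2)[CH:9]=[CH:2]1`.

The step drawn here, read from left to right, is a 1,3-dipolar cycloaddition of an azimine to an alkyne.

Take the azimine first, `C/[N:7]=[N+:1](\C)[N-:4]c1cccc(F)c1`. What do you find along its chain of three nitrogens? N7 carries a methyl group and is drawn with a double bond to N1. N1, the middle nitrogen, carries a second methyl group and the formal positive charge. N4 is joined to N1 by a single bond, carries the formal negative charge, and bears an aryl ring: a phenyl ring with one fluorine meta to N4. Methyl on N7, aryl on N4: the two ends of the chain carry different groups.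

And the partner? The alkyne is `[CH:2]#[CH:9]`, with C2 and C9 joined by a triple bond and one hydrogen on each carbon.

Which bonds change? Two bonds form: N7-C2 and N4-C9. N7-N1 drops to a single bond. C2-C9, a triple bond in the reactant, is a double bond in the product. At the saddle point, the reacting atoms N7, N1, N4, C9 and C2 form a ring of five atoms.

What is new in the product, `C[N:7]1[CH:2]=[CH:9][N:4](c2cccc(F)c2)[N:1]1C`? A five-membered ring holds all three nitrogens and both carbons, and its atoms are drawn free of formal charge. N7 and N1 each bear their methyl group, N4 bears the aryl ring, and C2 and C9 each bear their hydrogen.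

Gas phase, electronic energies, barriers from the separated molecules; the geometries come from B3LYP-D3(BJ)/def2-SVP.

The barrier of this step: 12.7 kcal/mol at B3LYP-D3(BJ)/def2-SVP; 16.0 kcal/mol at ωB97M-V/def2-TZVP; the move, +3.3 kcal/mol.

Among the 255 steps of its class computed alike the median move is +6.0 kcal/mol; between +3.8 kcal/mol and +7.3 kcal/mol lie eight of ten: this step lies under the lower end of that span.

In eight of ten or more of these steps the class's median, added to the barrier at B3LYP-D3(BJ)/def2-SVP, gave the barrier at ωB97M-V/def2-TZVP to within 2.2 kcal/mol: on a next step of the class computed alike allow for that much.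

On this step itself 12.7 kcal/mol with the median added gives 18.7 kcal/mol, 2.7 kcal/mol from the 16.0 kcal/mol at ωB97M-V/def2-TZVP: outside that allowance.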